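Problem. The imine `[H]/N=C\C` and the peracid `CC(=O)OO` exchange a hydrogen and an oxygen according to `[H]/N=[CH:5]\C.C[C:8](=O)[O:2]O>>C[CH:8]=O.[H]/N=[C:5](\C)[O:2]O`. How high is the barrier, and which of the two bonds at C8, C8-O2 or C8-H5, is further along at the transition state? The answer is wanted in the following convention. The RGD1 data set gives the saddle point and the energies: electronic energies at B3LYP-D3/TZVP in the gas phase, each side as the set optimised it, each molecule on its own. Ours, on the set's geometries, are the bond orders (Wiberg, IAO basis) and the IAO charges, at B3LYP-D3(BJ)/def2-SVP. The set assigned the saddle point to this reaction with a trained classifier, and it reports no path followed from it at a DFT level.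

Solution. The drawn structures fix the bookkeeping. In the reactants H5 sits on the imine carbon C5, and O2 joins the acyl carbon C8 to the terminal hydroxyl oxygen. In the products the former H5 sits on C8, giving `C[CH:8]=O`, and O2 sits on C5, giving `[H]/N=[C:5](\C)[O:2]O`. C8-H5 and O2-C5 are the bonds that form, while C5-H5 and C8-O2 are the bonds that break. The reacting atoms C5, H5, C8 and O2 make a ring of four atoms at the transition state.

The forecaster reasoned that a ring this small would be costly and that neither partner would offer much help. It reasoned that C8 would accept H5 as a hydride-like unit only with its bond to O2 well broken, and a high barrier was therefore expected. The forecaster pictured H5 roughly equidistant from the two carbons, so the new bond to C8 should be somewhat stretched. The forecaster thought that O2 would leave C8 with partly developed acyl character, so its new bond to C5 should be well short of a formed single bond.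

For the height, the calculation finds a barrier of 65.0 kcal/mol above the separate reactants. The blind forecast of 58.0 kcal/mol for the barrier was 7.0 kcal/mol too low. The two sides differ by a 6.0 kcal/mol reaction energy, and the back reaction has a reverse barrier above the separate products that comes to 59.0 kcal/mol.

The optimised saddle point has 1.49 Å for C8-H5 and 1.66 Å for O2-C5 and 1.25 Å for C5-H5 and 1.89 Å for C8-O2 at the transition state. On the hydrogen's new bond, the forecast of 1.45 Å for C8-H5 was 0.04 Å too short, which counts as a hit. As for the oxygen: the forecast of 1.95 Å for O2-C5 was 0.29 Å too long.

The remaining question concerns the two bonds at C8. In bond-order terms, C8-O2 has made 65% of its change in bond order, and C8-H5 has made 33% of its change in bond order. At the transition state, C8-H5 is less advanced than C8-O2.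

In short: a barrier of 65.0 kcal/mol above the separate reactants at B3LYP-D3/TZVP; C8-O2 further along than C8-H5 at the transition state.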